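The first thought on seeing `CO[C@@H:3]1[CH:5]=[CH:6][C@@H:9]1c1ccccc1>>CO/[CH:3]=[CH:5]/[CH:6]=[CH:9]\c1ccccc1` goes to its four-membered ring. C3 carries the methoxy group and C9 the phenyl group, and the ring bond C3-C9 joins these two carbons. On the other side of the ring stand C5 and C6, linked by a double bond. C3-C9 breaks, C3-C5 and C6-C9 rise to double bonds, and C5-C6 drops to a single bond. In the product as drawn, the methoxy group stands trans across C3-C5 and the phenyl group stands cis across C6-C9. As drawn, from left to right, this step is an electrocyclic ring opening of a cyclobutene.

The forecaster pictured the methoxy group turning outward and the phenyl group turning inward as the ring opened. It reasoned that the lone pair of the methoxy oxygen would interact favourably with the developing orbital at C3, and that this would bring the barrier below that of the bare ring. The phenyl group should help through conjugation at C9, but its inward turn should cost energy. The forecaster concluded that the methoxy effect would dominate, and that the inward phenyl group would still add a penalty to the barrier.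

The forecaster argued that C3-C9 would have to stretch before the saddle point, since the pi system should begin to delocalize before the sigma bond would be lost. Methoxy substitution was thought to shorten that stretch somewhat. The forecaster expected a strongly exothermic step through the gain of conjugation with the oxygen and the phenyl ring, and it judged that the transition state should therefore come no later than midway. The forecaster concluded that an incomplete stretch would place the transition state around the middle of the path.

Now the calculation. Unless the sentence names something else, read every energy as electronic energy at B3LYP-D3(BJ)/def2-TZVP on geometries from B3LYP-D3(BJ)/def2-SVP in the gas phase and every barrier as measured from the minimum at the reactant end of the path. Overall, the ring opening comes out at a -18.3 kcal/mol reaction energy at B3LYP-D3(BJ)/def2-TZVP//B3LYP-D3(BJ)/def2-SVP in the gas phase, in electronic energy, between the minima at the two ends of the path. On the way to the diene, the molecule has to pass a barrier of 20.0 kcal/mol at B3LYP-D3(BJ)/def2-TZVP//B3LYP-D3(BJ)/def2-SVP in the gas phase, in electronic energy, above the minimum at the reactant end of the path. The blind forecast of 24.0 kcal/mol for the barrier in electronic energy above the minimum at the reactant end of the path at B3LYP-D3(BJ)/def2-TZVP//B3LYP-D3(BJ)/def2-SVP in the gas phase proved 4.0 kcal/mol too high.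

The saddle point is a true one, with a single imaginary frequency of 450i cm-1. The optimised structures have C3-C9 at 1.60 Å at the reactant end of the path and then C3-C9 at 2.16 Å at the transition state. The forecast of 2.12 Å for C3-C9 proved 0.04 Å too short, which counts as a hit.

How far have the bonds come at the saddle point? The bond orders are of Wiberg's kind, in the IAO basis and the charges are IAO charges, at B3LYP-D3(BJ)/def2-SVP. The ring bond appears as C3-C9 with a bond order of 0.48 at the transition state. Around the remaining carbon chain the structure has C3-C5 with a bond order of 1.23, C6-C9 with a bond order of 1.27 and C5-C6 with a bond order of 1.64. At the two carbons of the ring bond, the calculation has a charge of 0.10 e on C3 at the reactant end of the path beside a charge of 0.11 e on C3 at the transition state. The other end shows a charge of -0.13 e on C9 at the reactant end of the path beside a charge of -0.17 e on C9 at the transition state. C3-C9 has made 52% of its change in bond order, and along the path the bonds change in one stage. The blind forecast that the transition state would be central holds: the saddle point is central.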